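`N#CC[CH:1]=[CH2:10].Fc1c(F)c(F)c([C:3](=[O:2])[O:7][OH:5])c(F)c1F>>N#CC[C@@H:1]1[CH2:10][O:5]1.Fc1c(F)c(F)c([C:3]([OH:2])=[O:7])c(F)c1F`

`N#CC[CH:1]=[CH2:10].C1CCC([C:3](=[O:2])[O:7][OH:5])C1>>N#CC[C@@H:1]1[CH2:10][O:5]1.C1CCC([C:3]([OH:2])=[O:7])C1`

As drawn, from left to right, either reaction is an epoxidation of an alkene by a peracid (the Prilezhaev reaction).

One group separates the two reactions: the pentafluorophenyl member carries a pentafluorophenyl ring on C3, and the cyclopentyl member carries a cyclopentyl ring there. The rest of the drawing is the same in both. The alkene is allyl cyanide, a terminal alkene with C10 as its methylene end and C1 as the inner alkene carbon; C1 bears a methylene group, and that carries the cyano group. The oxidant is a peracid: C3 holds the carbonyl oxygen O2 and the chain O7, O5, H5. In the pentafluorophenyl member, the group on C3 is a benzene ring with fluorine on each of its five free positions. In the cyclopentyl member, it is a saturated ring of five carbons, joined to C3 through one of them.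

The alkene takes O5 from the peracid. C10-O5 and C1-O5 form, O5-O7 breaks, O5-H5 breaks and H5-O2 forms. C10-C1 drops to a single bond, C3-O2 drops to a single bond, and O7-C3 rises to a double bond. C3 keeps the same neighbours throughout, so the changed group stands on an atom that neither gains nor loses a bond partner, right next to O2 and O7, which both change their bonds. O5 lies one atom on along the chain, and the alkene carbons belong to the other molecule.

The products are an epoxide, a three-membered ring bearing the cyanomethyl group, and a carboxylic acid: pentafluorobenzoic acid from the pentafluorophenyl member, cyclopentanecarboxylic acid from the cyclopentyl member.

Gaps of 1.0 kcal/mol or less are left uncalled; every barrier below is an electronic energy at B3LYP-D3(BJ)/def2-SVP; one set of geometries, from the gas phase, serves both media; the two barriers have the same kind of zero: the separated molecules.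

In the gas phase, the pentafluorophenyl member has a barrier of 13.4 kcal/mol and the cyclopentyl member one of 15.8 kcal/mol, a gap of 2.4 kcal/mol with the pentafluorophenyl member as the lower.

In a conductor-like polarizable continuum model of toluene one finds a barrier of 12.4 kcal/mol for the pentafluorophenyl member and of 15.1 kcal/mol for the cyclopentyl member; between the two lies a gap of 2.7 kcal/mol, the pentafluorophenyl member being the lower.

The change from the gas phase to the conductor-like model of toluene moves the pentafluorophenyl member's barrier by -1.0 kcal/mol and the cyclopentyl member's by -0.7 kcal/mol; the gap, the cyclopentyl member's barrier less the pentafluorophenyl member's, goes from +2.4 kcal/mol to +2.7 kcal/mol: a move of 0.3 kcal/mol.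

Across 549 counted pairs of 402 reactions in this class, a single barrier moves by a median of 0.8 kcal/mol, the gap of a pair by a median of 0.3 kcal/mol, signs left aside; eight of ten gaps stay within 0.7 kcal/mol; where the gap is called in the gas phase, in 388 pairs, the order holds in the conductor-like model of toluene in 357, turns in none and is too close to call in 31; the count takes in this pair too.

When a further pair of the class is taken up, the estimate of the gap in the conductor-like model of toluene is the gap in the gas phase, to within 0.7 kcal/mol in eight cases of ten; a single barrier is another matter: its median move, 0.8 kcal/mol, is at least twice the gap's, 0.3 kcal/mol; none of these numbers says how accurate the continuum model is.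

Here the gap moves by 0.3 kcal/mol, which is within the allowance of 0.7 kcal/mol; the pentafluorophenyl member has the lower barrier in the gas phase and in the conductor-like model of toluene alike: the order holds.

How often such an estimate holds was counted on some computed cases of the class; for further cases it may hold less often.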